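`C[O:6][N:2](N)/[CH:9]=[CH:8]\[C:4](N)=[O:3]`

A: Start with the ring of reacting atoms at the saddle point: six atoms, N2, C9, C8, C4, O3 and O6. The reactant is `CON(N)/C=C\C(N)=O`, with labels `C[O:6][N:2](N)/[CH:9]=[CH:8]\[C:4](N)=[O:3]`. The methoxy oxygen O6 sits on N2, N2 is joined to C9, C9 is doubly bonded to C8, and C8 carries the amide carbon C4 with its oxygen O3.

B: And the product?

A: `C[O:6][C:4]1(N)[O:3][CH:8]1/[CH:9]=[N:2]/N`. N2-O6 breaks. C4-O6 forms, so the methoxy group ends on the former amide carbon. C8-O3 forms as well, and that closes a three-membered ring of carbon, oxygen and carbon in the product.

B: Then the rest is bookkeeping of bond orders. Go on.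

A: C4-O3 drops to a single bond, and C9-C8 drops to a single bond too. N2-C9 rises to a double bond, which leaves a hydrazone unit beside the new small ring.

B: Two bonds form and one breaks in the same step. How high is the barrier, and at which level was the geometry found?

A: The convention comes before any energy: what follows is electronic energy at B3LYP-D3(BJ)/def2-SVP in the gas phase wherever nothing else is named, with each barrier counted from the minimum at the reactant end of the path. For this methoxy shift the calculation gives a 43.5 kcal/mol barrier in electronic energy above the minimum at the reactant end of the path at B3LYP-D3(BJ)/def2-SVP in the gas phase.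

B: And the energy between the two minima?

A: The same calculation has a 5.0 kcal/mol reaction energy in electronic energy between the minima at the two ends of the path at B3LYP-D3(BJ)/def2-SVP in the gas phase.

B: What is left when the dispersion term is taken away?

A: A single point on the same structures yields a 44.2 kcal/mol barrier in electronic energy above the minimum at the reactant end of the path at B3LYP/def2-SVP//B3LYP-D3(BJ)/def2-SVP in the gas phase. As for the term itself, at B3LYP-D3(BJ)/def2-SVP, in electronic energy, the D3(BJ) dispersion term moves the barrier, counted from the minimum at the reactant end of the path, by 0.6 kcal/mol, which counts as about the same. The two ends of the path are then separated by a 4.3 kcal/mol reaction energy in electronic energy between the minima at the two ends of the path at B3LYP/def2-SVP//B3LYP-D3(BJ)/def2-SVP in the gas phase.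

B: Now the remaining level, again as single points. What does it say for the barrier?

A: There the saddle point stands at a 54.1 kcal/mol barrier in electronic energy above the minimum at the reactant end of the path at M06-2X/def2-TZVP//B3LYP-D3(BJ)/def2-SVP in the gas phase. In terms of the shift, set against B3LYP-D3(BJ)/def2-SVP, M06-2X/def2-TZVP//B3LYP-D3(BJ)/def2-SVP raises the barrier, counted from the minimum at the reactant end of the path, by 10.6 kcal/mol, both in electronic energy in the gas phase.

B: And its reaction energy?

A: For product against reactant this level finds a -1.2 kcal/mol reaction energy in electronic energy between the minima at the two ends of the path at M06-2X/def2-TZVP//B3LYP-D3(BJ)/def2-SVP in the gas phase.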